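Note to self, for rereading later. The forecaster had the drawn structures, the list of bonds that change, the level, the medium and the question. It had no number from the calculation: no length, no energy, no charge.

The step as drawn: `C[CH:5]=[C:6]=O.FC(F)(F)C=[C:4]=[O:3]>>C[C@@H:5]1[C:6](=O)[O:3]/[C:4]1=C\C(F)(F)F`.

As drawn, from left to right, this step is a [2+2] cycloaddition of two ketenes to a 4-alkylidene beta-lactone (the diketene type).

Partner A is `C[CH:5]=[C:6]=O`, which bears C5 and C6, and partner B is `[O:3]=[C:4]=CC(F)(F)F`, which bears O3 and C4.

Reading the structures by hand: C5 carries the methyl group and one hydrogen, and it is double-bonded to C6. C6 also carries a doubly bonded oxygen, which stays outside the ring in the drawn product. In partner B, C4 is double-bonded to O3 and to the carbon that bears the trifluoromethyl group. On the way to the product, C5-C4 forms and C6-O3 forms. C5-C6 drops to a single bond, and C4-O3 drops to a single bond. The product as drawn holds a four-membered ring. Its exocyclic double bond runs from the ring to the carbon bearing the trifluoromethyl group.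

The forecaster reasoned that the methyl group would raise the nucleophilicity of C5. It thought that the trifluoromethyl group would make C4 very electrophilic. The forecaster pictured C5 attacking C4, and it expected the closure of C6 onto O3 to come later. It expected O3 to swing in only after charge had built up. The forecaster concluded that C5-C4 would be the shorter contact at the transition state and that C6-O3 would still be long. The forecaster argued that a good electronic match between the partners should help the barrier, but it also reasoned that lost entropy and the twisting at C5 would still cost energy. The forecaster judged the transition state central overall because C5-C4 would be substantially formed while C6-O3 would only be beginning.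

Start with the frontier orbitals of the two partners. The calculation places the HOMO of partner A at -6.2 eV at B3LYP-D3(BJ)/def2-SVP and the LUMO of partner B at -2.0 eV at B3LYP-D3(BJ)/def2-SVP. The opposite pair consists of the HOMO of partner B at -7.6 eV at B3LYP-D3(BJ)/def2-SVP and the LUMO of partner A at -1.0 eV at B3LYP-D3(BJ)/def2-SVP. The gap from the HOMO of partner A to the LUMO of partner B at B3LYP-D3(BJ)/def2-SVP, 4.2 eV, is smaller than the gap from the HOMO of partner B to the LUMO of partner A at B3LYP-D3(BJ)/def2-SVP, 6.6 eV.

Now the saddle point, bond by bond. The optimised structure has C5-C4 at 1.70 Å at the transition state. The forecast of 2.05 Å for C5-C4 was 0.35 Å too long. The same bond stands at C5-C4 at 1.51 Å at the product end of the path.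

Next, the carbon-oxygen contact that closes the ring. Here the geometry has C6-O3 at 2.40 Å at the transition state. The forecast of 2.60 Å for C6-O3 was 0.20 Å too long. That bond stands at C6-O3 at 1.40 Å at the product end of the path.

Bond orders come next. Charges are IAO charges and bond orders are Wiberg bond orders in the IAO basis, at B3LYP-D3(BJ)/def2-SVP. The two new bonds show a bond order of 0.66 for C5-C4 at the transition state and a bond order of 0.13 for C6-O3. The two drawn double bonds show a bond order of 1.22 for C5-C6 and a bond order of 1.53 for C4-O3. C5-C4 has covered 67% of the way to its product bond order, and C6-O3 has covered 13% of the way to its product bond order. The two forming bonds have made 40% of their change in bond order on average. The same structure has a synchronicity of 0.33 at the transition state.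

The blind forecast that the transition state would be central does not hold: this is an early transition state. The path runs in one stage, and along the path C5-C4 changes before C6-O3.

Between the partners, partner A has given up 0.52 e of charge at the transition state, and partner B has taken up 0.52 e of charge at the transition state.

Energies now. The level is M06-2X/def2-TZVP//B3LYP-D3(BJ)/def2-SVP in the gas phase and the energies are given in free energy (low modes after Grimme, 1 atm), unless something else is named; a barrier is counted from the complex of the two partners. For the whole step the calculation arrives at a reaction energy in free energy (low modes after Grimme, 1 atm) between the minima at the two ends of the path at M06-2X/def2-TZVP//B3LYP-D3(BJ)/def2-SVP in the gas phase that comes to -18.5 kcal/mol.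

How high is the climb? With the saddle point and the minima on both sides kept as optimised at B3LYP-D3(BJ)/def2-SVP, the barrier in free energy (low modes after Grimme, 1 atm) above the complex of the two partners in the gas phase comes to 20.9 kcal/mol at B3LYP-D3(BJ)/def2-SVP, 22.0 kcal/mol at B3LYP/6-31G(d), 21.3 kcal/mol at B3LYP-D3(BJ)/def2-TZVP, 20.7 kcal/mol at ωB97X-D/def2-SVP and 21.0 kcal/mol at M06-2X/def2-TZVP. The blind forecast of 20.0 kcal/mol for the barrier in free energy (low modes after Grimme, 1 atm) above the complex of the two partners at M06-2X/def2-TZVP//B3LYP-D3(BJ)/def2-SVP in the gas phase was 1.0 kcal/mol too low, which counts as a hit.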